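I start with what sits on the atoms that react. In `C[N:2]=[C:8]=NCC#N` a methyl group hangs on N2, the other nitrogen carries a methylene with a cyano group on its far side, and C8 is the carbon between the two nitrogens. In `C[C:3](=[O:6])[OH:9]` a methyl group sits on C3, O6 is the carbonyl oxygen, and O9 holds H9. The product as drawn is `C[NH:2]/[C:8](=N/CC#N)[O:6][C:3](C)=[O:9]`.

As drawn, from left to right, this step is an addition of a carboxylic acid to a carbodiimide over a ring of six, giving the O-acylisourea.

Reading across the drawings, N2-H9 forms, C8-O6 forms and O9-H9 breaks. N2-C8 drops to a single bond, O6-C3 drops to a single bond, and C3-O9 rises to a double bond. So the acid's hydrogen ends up on the nitrogen with the methyl group, and the carbon between the two nitrogens picks up an oxygen.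

The saddle point and the minima on both sides were optimised at B3LYP-D3(BJ)/def2-SVP, and each other level in this account is a single point on those geometries. A chemist planning around this step wants to know a few plain things. How high is the saddle point? How far apart in energy are the two sides? Does the barrier depend on where the counting begins? And what does each level make of the same structures?

Barriers are counted from the separated molecules; unless something else is named they are given in electronic energy, in the gas phase, at B3LYP-D3(BJ)/def2-SVP. For the height of the saddle point, the calculation has a barrier of 1.8 kcal/mol at B3LYP-D3(BJ)/def2-SVP in the gas phase, in electronic energy, above the separated molecules. Between starting materials and product it has a -25.3 kcal/mol reaction energy at B3LYP-D3(BJ)/def2-SVP in the gas phase, in electronic energy, between the separate, relaxed molecules of the two sides.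

The two molecules also form a complex on the way in, which offers a second place to count from. From that complex the climb comes out as a barrier of 16.1 kcal/mol at B3LYP-D3(BJ)/def2-SVP in the gas phase, in electronic energy, above the complex of the two partners. Counted from the complex of the two partners the barrier in electronic energy at B3LYP-D3(BJ)/def2-SVP in the gas phase is 14.3 kcal/mol higher than counted from the separated molecules. One caution: in a basis of this size each partner borrows the other's basis functions once the two are close, which lowers the complex and the transition state by a few kcal/mol against the separated molecules (basis-set superposition).

That leaves the same structures at two other levels, taken one after another. What does the next level make of the saddle point and of the two sides?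

Computed this way, the step has a barrier of 9.6 kcal/mol at M06-2X/def2-TZVP//B3LYP-D3(BJ)/def2-SVP in the gas phase, in electronic energy, above the separated molecules. Across the whole step there is a -21.9 kcal/mol reaction energy at M06-2X/def2-TZVP//B3LYP-D3(BJ)/def2-SVP in the gas phase, in electronic energy, between the separate, relaxed molecules of the two sides. Set against B3LYP-D3(BJ)/def2-SVP, M06-2X/def2-TZVP//B3LYP-D3(BJ)/def2-SVP raises the barrier, counted from the separated molecules, by 7.8 kcal/mol, both in electronic energy in the gas phase.

The same two questions go to the last level on these geometries. For the saddle point the answer is a barrier of 8.1 kcal/mol at ωB97M-V/def2-TZVP//B3LYP-D3(BJ)/def2-SVP in the gas phase, in electronic energy, above the separated molecules. For the two sides it is a -22.9 kcal/mol reaction energy at ωB97M-V/def2-TZVP//B3LYP-D3(BJ)/def2-SVP in the gas phase, in electronic energy, between the separate, relaxed molecules of the two sides. Set against B3LYP-D3(BJ)/def2-SVP, ωB97M-V/def2-TZVP//B3LYP-D3(BJ)/def2-SVP raises the barrier, counted from the separated molecules, by 6.3 kcal/mol, both in electronic energy in the gas phase.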